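Both sides of this step can be read from one line: `C1C[C:3](=[O+:4][O-:6])C1.C1COC(C[OH:1])O1>>C1C[C:3]([O:4][OH:6])([O:1]CC2OCCO2)C1`. The left-hand molecule holds a ring of four carbon atoms. C3 belongs to that ring and bears O4 through a double bond. O4 has a formal positive charge and carries O6, which has a formal negative charge. The other molecule holds a five-membered ring of three carbons and two oxygens, and the carbon between the two oxygens bears a methylene group. That methylene group carries O1, and O1 carries H1.

The step drawn here, read from left to right, is an addition of the O-H bond of a single water or alcohol molecule across a carbonyl oxide, computed in the gas phase.

As drawn, C3-O1 forms, O6-H1 forms and O1-H1 breaks. C3-O4 drops to a single bond. On the right-hand side the formal charges on O4 and O6 are gone, C3 bears O1 and O4 beside its two ring neighbours, and O6 bears the former H1. The bonds of both rings stay as drawn. What the drawing leaves open is the height of the barrier, the place of the transition state and the timing of the bond changes.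

Unless something else is named, an energy here is an electronic energy at B3LYP-D3(BJ)/def2-SVP in the gas phase and a barrier is counted from the complex of the two partners. By bond order is meant the Wiberg bond order in the IAO basis, by charge the IAO charge. Three bonds are to be followed along the path, C3-O1, O6-H1 and O1-H1, and H1 is the atom to watch. Once 1% of the stretch of the path in which the bonds change lies behind, the electronic energy at B3LYP-D3(BJ)/def2-SVP in the gas phase has come to 5.5 kcal/mol above the complex of the two partners; C3-O1 measures 2.36 Å (bond order 0.10), O6-H1 measures 1.63 Å (0.18), O1-H1 measures 1.01 Å (0.70).

Where does the transition state lie? 31% of the stretch of the path in which the bonds change lies before the transition state. In the calculation its height is a barrier of 8.1 kcal/mol above the complex of the two partners, in electronic energy at B3LYP-D3(BJ)/def2-SVP in the gas phase. Beside it stands a barrier of 8.4 kcal/mol above the complex of the two partners, in electronic energy at ωB97M-V/def2-TZVP//B3LYP-D3(BJ)/def2-SVP in the gas phase. How far have the bond changes come at that saddle point? Judged by how far the bond changes have come at the transition state, 28% on average (under 40% early, over 60% late), the transition state is early; the per cent of the stretch says where it lies on the way, which is another measure.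

The hydrogen H1 is shared by the two bonds that remain to be compared. Do O6-H1 and O1-H1 change together or one after the other? Along the path O6-H1 and O1-H1 change together. At the transition state, O6-H1 and O1-H1 are about equally far along. Along the path the bonds change in one stage. Where do these two bonds reach the middle of their change? O6-H1 reaches half of its change at 37% of the stretch of the path in which the bonds change, and O1-H1 reaches half of its change at 38% of that stretch. And where does C3-O1 reach the middle of its change? C3-O1 reaches half of its change at 43% of that stretch.

The bond to look at next is C3-O1, with O1-H1 beside it. Once 51% of the stretch of the path in which the bonds change lies behind, the electronic energy at B3LYP-D3(BJ)/def2-SVP in the gas phase has come to 0.3 kcal/mol below the complex of the two partners; C3-O1 measures 1.90 Å (bond order 0.56), O6-H1 measures 1.02 Å (0.67), O1-H1 measures 1.50 Å (0.20). The path goes on beyond the point at 51% of that stretch: the energy there is still 28.1 kcal/mol above the minimum at the product end of the path. The calculation gives a reaction energy that comes to -28.4 kcal/mol between the minima at the two ends of the path, in electronic energy at B3LYP-D3(BJ)/def2-SVP in the gas phase.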